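`C/[C:1](N)=[N:6]\[CH2:5][NH2:9]`

A methyl group and an amino group sit on C1 of the reactant in `C/[C:1](N)=[N:6]\[CH2:5][NH2:9]>>C[C:1](N)([N:6]=[CH2:5])[NH2:9]`, and the methylene carbon C5, next to N6, carries the amino nitrogen N9. Sorted by what happens to the bonds, this step stands with steps that start from one molecule, from a public data set, recomputed alike, in which likewise a carbon-nitrogen bond forms, a carbon-nitrogen bond breaks, a carbon-nitrogen single bond becomes a double bond and a carbon-nitrogen double bond becomes a single bond. The sorting looks at the changing bonds and at which of them share an atom, at nothing beyond in the molecule; the members hold up to 10 non-hydrogen atoms.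

What kind of molecule is the reactant? It is an amidine with its double bond between C1 and N6. N6 carries no hydrogen and links C1 to C5, so the four reacting atoms run as an open chain from C1 through N6 and C5 to N9, which ends the chain with two hydrogens.

Which bonds change between these atoms? The amino group of N9 changes its carbon: C1-N9 forms and C5-N9 breaks. In the same step C1-N6 drops to a single bond and C5-N6 rises to a double bond.

What shape do the reacting atoms take at the top of the path? At the saddle point C1, N6, C5 and N9 form a ring of four atoms.

And what is the product? It is an imine: C1 now bears two amino groups and no double bond, and C5 is a methylene end on N6.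

Counted from the minimum at the reactant end of the path: electronic energies, gas phase, geometries from B3LYP-D3(BJ)/def2-SVP throughout. 63.0 kcal/mol at B3LYP-D3(BJ)/def2-SVP, 61.4 kcal/mol at ωB97M-V/def2-TZVP: this step's barrier moves by -1.6 kcal/mol between the two. The class's own record, 116 steps computed alike: a median move of -1.3 kcal/mol, eight of ten from -3.4 kcal/mol to +0.4 kcal/mol: this step lies inside that span. A median move of -1.3 kcal/mol is less than the scatter around it: the allowance counts for more than the median; for a next step computed alike expect the barrier at ωB97M-V/def2-TZVP within 2.1 kcal/mol of its barrier at B3LYP-D3(BJ)/def2-SVP plus the class's median: the sum lay that near in eight of ten or more of the steps counted. If nothing is added, this step's barrier at B3LYP-D3(BJ)/def2-SVP is 1.6 kcal/mol off the one at ωB97M-V/def2-TZVP; with the median added the sum reads 61.7 kcal/mol and misses by 0.3 kcal/mol: within the allowance. This step is itself among the 116 steps counted.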